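In `c1cccc2n(c(nc21)N1CCN(C)CCC1)CCOC[C:2]#[CH:1].[N-:9]=[N+:7]=[N:6]Cc1ccc(cc1)F>>[cH:1]1[n:6]([n:7][n:9][c:2]1COCCn1c2ccccc2nc1N1CCN(C)CCC1)Cc1ccc(cc1)F`, the alkyne carbon C1 bears only its hydrogen, while C2 carries a methylene group joined through an ether oxygen to a two-carbon chain on a benzimidazole nitrogen. That benzimidazole also bears a seven-membered diazepane ring with a methyl group on one of its nitrogens. On the azide side, N6 carries the fluorobenzyl group, N7 is the central nitrogen and N9 is the terminal one. In kind, the step is a cycloaddition of an azide to a terminal alkyne that gives the 1,4-triazole. Two bonds form: C1-N6 and C2-N9. In the product, C1, C2, N6, N7 and N9 make up the triazole ring, with the fluorobenzyl group on N6 and the ether-linked methylene on C2.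

The forecaster was shown the drawings, the changing bonds, the method and the questions, and no number. The forecaster judged the alkyne to be essentially unactivated. It reasoned that the propargylic ether would pull only mildly and that the benzimidazole, the diazepane ring and the fluorine were too remote to matter at the reacting centre. The forecaster expected the fluorobenzyl azide to behave like a simple alkyl azide. The barrier should then resemble that of a small alkyl azide with a simple alkyne. The forecaster argued that the azide would have to bend strongly and that the alkyne would have to bend too before much bond formation paid this back. For the geometry, C1-N6 should be the tighter of the two forming bonds. The forecaster reasoned that N6 would carry a large orbital coefficient and that the unhindered end C1 could approach closely. It expected C2-N9 to be the more remote contact because the terminal nitrogen would stay part of a nearly linear azide unit as it bent. Both geometries and energies were obtained with OrbMol v2, a neural network potential. The potential was trained to match ωB97M-V/def2-TZVPD. A small network trained on related steps at the potential's target DFT level corrected both geometries and energies.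

The saddle point shows 2.12 Å for C1-N6 and 2.18 Å for C2-N9 in the transition structure. The guess of 2.05 Å for C1-N6 came out 0.07 Å too short. For the other forming bond, the forecast of 2.22 Å for C2-N9 turned out 0.04 Å too long. The product has C1-N6 measuring 1.35 Å in the path's last minimum and C2-N9 at 1.36 Å at the product end.

GFN2-xTB provided the Wiberg bond orders and the charges. The two new contacts have a C1-N6 bond order of 0.26 at the saddle point and a C2-N9 bond order of 0.25. Within the alkyne and azide units, the same structure has a C1-C2 bond order of 2.59, an N6-N7 bond order of 1.47 and an N7-N9 bond order of 2.09. Which partner gives up charge? The substrate has given up electron density at the transition state, and the fluorobenzyl azide has taken up electron density at the transition state.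

How high is the step? Barriers are counted from the isolated molecules, in gas-phase electronic energy. The computation returns a 10.0 kcal/mol barrier. The blind guess of 19.5 kcal/mol for the barrier proved 9.5 kcal/mol too high. The overall balance of the step is a -83.0 kcal/mol reaction energy, between the isolated, relaxed molecules of both sides. The path was followed from a single starting conformer.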